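What barrier and what reaction energy does the step `F[C:8]1=[CH:3][CH2:4][N:6]=[N:1][C@H:7]1c1ccccc1>>F/[C:8]([CH:3]=[CH2:4])=[CH:7]\c1ccccc1.[N:6]#[N:1]` have, level by level, on one set of optimised structures?

Two bonds break, C4-N6 and C7-N1, and the drawing shows no new bond between atoms that were unbonded. C4-C3 rises to a double bond and C8-C7 rises to a double bond. N1-N6 rises to a triple bond, and C3-C8 drops to a single bond. The ring of the reactant has six atoms: C8, C3, C4, N6, N1 and C7. C8 bears the fluorine and C7 bears the phenyl group. N6 and N1 leave the ring as dinitrogen, and the four carbons C4, C3, C8 and C7 remain as one open chain. The step drawn here, read from left to right, is a retro-Diels-Alder loss of dinitrogen from a 3,6-dihydropyridazine to a diene.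

The saddle point and the minima on both sides were optimised at B3LYP-D3(BJ)/def2-SVP, in the gas phase. Every other level is a single point on those structures. How high is the barrier where the structures were found, and what does the whole step release or cost? How far does each further level move the barrier from that number?

Barriers are counted from the reactant at its lowest located minimum; unless something else is named they are given in electronic energy, in the gas phase, at B3LYP-D3(BJ)/def2-SVP. The calculation arrives at a barrier of 6.7 kcal/mol in electronic energy above the reactant at its lowest located minimum at B3LYP-D3(BJ)/def2-SVP in the gas phase. The step as a whole has a -39.6 kcal/mol reaction energy in electronic energy between the separate, relaxed molecules of the two sides at B3LYP-D3(BJ)/def2-SVP in the gas phase.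

The first single point exchanges the basis set and stays with the functional of the optimisation. Here the saddle point comes with a barrier of 6.1 kcal/mol in electronic energy above the reactant at its lowest located minimum at B3LYP-D3(BJ)/6-31G(d)//B3LYP-D3(BJ)/def2-SVP in the gas phase. What of the whole step? Its energy is a -38.2 kcal/mol reaction energy in electronic energy between the separate, relaxed molecules of the two sides at B3LYP-D3(BJ)/6-31G(d)//B3LYP-D3(BJ)/def2-SVP in the gas phase. In electronic energy in the gas phase, the change from B3LYP-D3(BJ)/def2-SVP to B3LYP-D3(BJ)/6-31G(d)//B3LYP-D3(BJ)/def2-SVP moves the barrier, counted from the reactant at its lowest located minimum, by 0.6 kcal/mol, which counts as about the same.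

The next single point returns to the basis set of the optimisation and brings another functional. The saddle point now has a barrier of 10.1 kcal/mol in electronic energy above the reactant at its lowest located minimum at PBE0-D3(BJ)/def2-SVP//B3LYP-D3(BJ)/def2-SVP in the gas phase. For the whole step there is a -31.7 kcal/mol reaction energy in electronic energy between the separate, relaxed molecules of the two sides at PBE0-D3(BJ)/def2-SVP//B3LYP-D3(BJ)/def2-SVP in the gas phase. In electronic energy in the gas phase, the change from B3LYP-D3(BJ)/def2-SVP to PBE0-D3(BJ)/def2-SVP//B3LYP-D3(BJ)/def2-SVP raises the barrier, counted from the reactant at its lowest located minimum, by 3.4 kcal/mol.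

A third functional on that basis set comes next. Its single point yields a barrier of 12.3 kcal/mol in electronic energy above the reactant at its lowest located minimum at ωB97X-D/def2-SVP//B3LYP-D3(BJ)/def2-SVP in the gas phase. The two sides of the step stand at a -35.7 kcal/mol reaction energy in electronic energy between the separate, relaxed molecules of the two sides at ωB97X-D/def2-SVP//B3LYP-D3(BJ)/def2-SVP in the gas phase. In electronic energy in the gas phase, the change from B3LYP-D3(BJ)/def2-SVP to ωB97X-D/def2-SVP//B3LYP-D3(BJ)/def2-SVP raises the barrier, counted from the reactant at its lowest located minimum, by 5.6 kcal/mol.

That functional then appears with a second basis set. What does the exchange of basis set give here? The saddle point carries a barrier of 11.4 kcal/mol in electronic energy above the reactant at its lowest located minimum at ωB97X-D/6-311+G(d,p)//B3LYP-D3(BJ)/def2-SVP in the gas phase. The whole step has a -39.1 kcal/mol reaction energy in electronic energy between the separate, relaxed molecules of the two sides at ωB97X-D/6-311+G(d,p)//B3LYP-D3(BJ)/def2-SVP in the gas phase. In electronic energy in the gas phase, the change from B3LYP-D3(BJ)/def2-SVP to ωB97X-D/6-311+G(d,p)//B3LYP-D3(BJ)/def2-SVP raises the barrier, counted from the reactant at its lowest located minimum, by 4.7 kcal/mol.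

The last single point keeps this second basis set and brings a fourth functional. Its saddle point comes with a barrier of 9.6 kcal/mol in electronic energy above the reactant at its lowest located minimum at M06-2X/6-311+G(d,p)//B3LYP-D3(BJ)/def2-SVP in the gas phase. The whole step has a -42.3 kcal/mol reaction energy in electronic energy between the separate, relaxed molecules of the two sides at M06-2X/6-311+G(d,p)//B3LYP-D3(BJ)/def2-SVP in the gas phase. In electronic energy in the gas phase, the change from B3LYP-D3(BJ)/def2-SVP to M06-2X/6-311+G(d,p)//B3LYP-D3(BJ)/def2-SVP raises the barrier, counted from the reactant at its lowest located minimum, by 2.8 kcal/mol.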